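Bonds to make and break in `C=[CH2:3].C[N:6](O)[C:9](=O)O>>C=[CH:3][N:6](C)O.O=[CH:9]O`: C9-H3 and N6-C3 form, C3-H3 and N6-C9 break. The bonds that change in this step: a carbon-hydrogen bond forms, a carbon-nitrogen bond forms, a carbon-hydrogen bond breaks and a carbon-nitrogen bond breaks; the members of its class, steps that start from two molecules, drawn from a public data set and recomputed here, share this pattern. Of a structure only the changing bonds, and which of them have an atom in common, decide on membership; 9 non-hydrogen atoms is the largest member's size.

One molecule is ethene: two carbons joined by a double bond, where C3 carries H3 and a second hydrogen and the other carbon is an unlabelled methylene end. The other molecule is a carbamic acid. Its N6 carries a methyl group, a hydroxyl group and C9, and its C9 carries a carbonyl oxygen and a second hydroxyl group. Neither molecule has a ring or a formal charge. C3-H3 lies in the ethene and N6-C9 in the acid, while the new bonds C9-H3 and N6-C3 each link one molecule to the other. At the saddle point C3, H3, C9 and N6 make up a ring of four atoms. In the products C3 bears N6 where it bore H3, and the old ethene unit is now a vinyl group on nitrogen. C9 bears the former H3 where it bore N6, and the acid's carbon now belongs to formic acid.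

Both barriers are electronic energies in the gas phase, counted from the separated molecules, on geometries from B3LYP-D3(BJ)/def2-SVP. 75.9 kcal/mol at B3LYP-D3(BJ)/def2-SVP, 82.5 kcal/mol at ωB97M-V/def2-TZVP: this step's barrier moves by +6.6 kcal/mol between the two. Eight of ten of the 60 steps of its class computed alike show a move between +4.9 kcal/mol and +11.8 kcal/mol, with a median of +6.6 kcal/mol: this step lies inside that span. For a next step of this class computed alike, add the class's median to its barrier at B3LYP-D3(BJ)/def2-SVP and allow 5.2 kcal/mol either way for the barrier at ωB97M-V/def2-TZVP: in the class itself that held for eight of ten or more of the steps. With nothing added this step's barriers at B3LYP-D3(BJ)/def2-SVP and at ωB97M-V/def2-TZVP lie 6.6 kcal/mol apart; adding the median gives 82.5 kcal/mol and leaves 0.0 kcal/mol: within the allowance. This step is one of the 60 steps counted.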